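`C[CH2:3][NH:5][C:2](O)(O)[OH:7]`

Which bonds change in this step, and what stands at its reacting atoms? As drawn, the central carbon C2 carries three hydroxyl groups, one of them the hydroxyl group of O7, and the nitrogen N5, which in turn carries one hydrogen and an ethyl group attached through its methylene carbon C3: `C[CH2:3][NH:5][C:2](O)(O)[OH:7]>>O[C:2](O)=[NH:5].C[CH2:3][OH:7]`. The steps classed with this one are steps that start from one molecule, taken from two public data sets and computed anew; they share one pattern of bonds with it: a carbon-oxygen bond forms, a carbon-nitrogen bond breaks, a carbon-oxygen bond breaks and a carbon-nitrogen single bond becomes a double bond. The class takes in which changing bonds share an atom and leaves out all else in a structure; in size the members go up to 10 non-hydrogen atoms.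

The reactant is one molecule in which a single carbon bears four heteroatoms, and the reacting atoms are C2, N5, C3 and O7. O7 is bonded to C2 and to one hydrogen. C3 is bonded to N5, to a methyl group and to two hydrogens. The C3-O7 bond forms, joining the methylene carbon to the hydroxyl oxygen. The C3-N5 bond breaks, and the C2-O7 bond breaks. The C2-N5 bond rises to a double bond. At the saddle point, C2, N5, C3 and O7 form a ring of four atoms. One molecule gives two: in `[NH:5]=[C:2](O)O`, C2 bears two hydroxyl groups and a double bond to N5, which bears one hydrogen; in ethanol, `C[CH2:3][OH:7]`, O7 bears C3 and one hydrogen.

Both barriers count from the minimum at the reactant end of the path, at B3LYP-D3(BJ)/def2-SVP, with geometries and harmonic frequencies of that level, as an ideal gas at 298.15 K and 1 atm; in this class one molecule passes through the saddle point. Zero-point energy, thermal enthalpy and entropy all change on the way up; the first two changes, and minus the temperature times the third, make the electronic barrier a free energy of activation. This step has an electronic barrier of 91.0 kcal/mol; in free energy it stands at 88.2 kcal/mol: a correction of -2.8 kcal/mol. 134 of this class's steps give a median correction of -2.9 kcal/mol; their middle four fifths span -4.4 kcal/mol to -1.5 kcal/mol; the step told here lies inside that range. An estimate for a further step of the class: its electronic barrier with 2.9 kcal/mol taken off, give or take 1.5 kcal/mol; at least four counted steps in five bear that out. Here: 88.1 kcal/mol with the median correction, 88.2 kcal/mol by the calculation: 0.1 kcal/mol apart, inside the margin.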